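`C[C@@:6]1(c2ccccc2)[CH:7]=[CH:4][CH2:3][S:2]1(=O)=O`

I begin with the ring as drawn. C6 carries a methyl group and a phenyl group, and it is bonded to S2. S2 bears two oxygens. On its other side sits C3, a plain methylene. Between C6 and C3 lie C7 and C4, joined by the ring's one double bond. The ring has five atoms. I write the step down: `C[C@@:6]1(c2ccccc2)[CH:7]=[CH:4][CH2:3][S:2]1(=O)=O>>C/[C:6](c1ccccc1)=[CH:7]/[CH:4]=[CH2:3].O=[S:2]=O`.

As drawn, from left to right, this step is a cheletropic loss of sulfur dioxide from a 3-sulfolene to a diene.

Now I read the changes. C6-S2 breaks and C3-S2 breaks, so both ring bonds to sulfur are lost and sulfur dioxide leaves as a molecule of its own. C6-C7 rises to a double bond. C4-C3 rises to a double bond. C7-C4 drops to a single bond. What stays is a chain of four carbons, with the methyl and phenyl groups still on C6.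

How hard is this step? The forecaster pictured the parent ring without these groups as its reference. It thought the phenyl group would conjugate with the new double bond at C6. It thought the methyl and phenyl groups would weaken C6-S2. On both counts the barrier should lie somewhat under that of the parent ring. And the energy of the whole step? The forecaster reasoned that two carbon-sulfur sigma bonds would be traded for one extra carbon-carbon pi bond. It expected conjugation with the phenyl ring to soften that cost, and it expected a small positive reaction energy.

Before any number, I fix the terms. Energies are given in electronic energy at ωB97M-V/def2-TZVP//B3LYP-D3(BJ)/def2-SVP in the gas phase, unless something else is named, and a barrier is counted from the reactant at its lowest located minimum. The calculation puts this step at a barrier of 31.6 kcal/mol in electronic energy above the reactant at its lowest located minimum at ωB97M-V/def2-TZVP//B3LYP-D3(BJ)/def2-SVP in the gas phase. The blind forecast of 31.0 kcal/mol for the barrier in electronic energy above the reactant at its lowest located minimum at ωB97M-V/def2-TZVP//B3LYP-D3(BJ)/def2-SVP in the gas phase lies 0.6 kcal/mol under the calculated value and counts as a hit.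

I commit to that value and go through the other kinds of energy. One step on, I write down a barrier of 29.4 kcal/mol in electronic energy with zero-point energy above the reactant at its lowest located minimum at ωB97M-V/def2-TZVP//B3LYP-D3(BJ)/def2-SVP in the gas phase. Then comes a barrier of 29.9 kcal/mol in enthalpy above the reactant at its lowest located minimum at ωB97M-V/def2-TZVP//B3LYP-D3(BJ)/def2-SVP in the gas phase. Next I note a barrier of 28.4 kcal/mol in free energy (harmonic, 1 atm) above the reactant at its lowest located minimum at ωB97M-V/def2-TZVP//B3LYP-D3(BJ)/def2-SVP in the gas phase. I turn to the low modes and record a barrier of 28.4 kcal/mol in free energy (low modes after Grimme, 1 atm) above the reactant at its lowest located minimum at ωB97M-V/def2-TZVP//B3LYP-D3(BJ)/def2-SVP in the gas phase. The standard state of a free energy for dissolved species is the reference concentration at which every species is counted. On that footing I have a barrier of 28.4 kcal/mol in free energy (low modes after Grimme, 1 M) above the reactant at its lowest located minimum at ωB97M-V/def2-TZVP//B3LYP-D3(BJ)/def2-SVP in the gas phase.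

Now the level of theory. With the saddle point and the minima on both sides kept as optimised at B3LYP-D3(BJ)/def2-SVP, the barrier in electronic energy above the reactant at its lowest located minimum in the gas phase comes to 17.7 kcal/mol at B3LYP-D3(BJ)/def2-SVP, 26.4 kcal/mol at M06-2X/6-311+G(d,p), 29.3 kcal/mol at M06-2X/def2-TZVP, 26.6 kcal/mol at ωB97X-D/def2-SVP and 31.6 kcal/mol at ωB97M-V/def2-TZVP. I take the shifts one at a time. Going from B3LYP-D3(BJ)/def2-SVP to M06-2X/6-311+G(d,p)//B3LYP-D3(BJ)/def2-SVP, in electronic energy in the gas phase, raises the barrier, counted from the reactant at its lowest located minimum, by 8.6 kcal/mol. The next one I write beneath it. Going from B3LYP-D3(BJ)/def2-SVP to M06-2X/def2-TZVP//B3LYP-D3(BJ)/def2-SVP, in electronic energy in the gas phase, raises the barrier, counted from the reactant at its lowest located minimum, by 11.5 kcal/mol. One remains. Going from B3LYP-D3(BJ)/def2-SVP to ωB97X-D/def2-SVP//B3LYP-D3(BJ)/def2-SVP, in electronic energy in the gas phase, raises the barrier, counted from the reactant at its lowest located minimum, by 8.9 kcal/mol.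

Last, where the step leads. The path ends with a reaction energy in electronic energy between the minima at the two ends of the path at ωB97M-V/def2-TZVP//B3LYP-D3(BJ)/def2-SVP in the gas phase that comes to 10.5 kcal/mol. The geometry's own level has a reaction energy in electronic energy between the minima at the two ends of the path at B3LYP-D3(BJ)/def2-SVP in the gas phase that comes to -1.2 kcal/mol. The products then show a reaction energy in electronic energy between the separate, relaxed molecules of the two sides at ωB97M-V/def2-TZVP//B3LYP-D3(BJ)/def2-SVP in the gas phase that comes to 14.1 kcal/mol. The blind forecast of 6.0 kcal/mol for the reaction energy in electronic energy between the separate, relaxed molecules of the two sides at ωB97M-V/def2-TZVP//B3LYP-D3(BJ)/def2-SVP in the gas phase lies 8.1 kcal/mol under the calculated value.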